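The groups around the reacting atoms can be read straight off the drawing: `O=c1c(cn(c2c1c(c(c(N1CCC3(OCCO3)CC1)c2OC)F)[N+:7]([O-:4])=O)C1CC1)C([O-])=O.[CH3:3][Cl:1]>>N1(CCC2(CC1)OCCO2)c1c(c(c2c(n(cc(c2=O)C([O-])=O)C2CC2)c1OC)[N+:7]([O:4][CH3:3])=O)F.[Cl-:1]`. The nitro group holding O4 stands on a ring carbon beside the carbon that bears fluorine. N7 carries a formal positive charge and O4 a formal negative one. The substrate also carries a carboxylate. C3 is the methyl carbon of the chloromethane, and it bears Cl1. The bond O4-C3 forms and the bond C3-Cl1 breaks.

In kind, the step is a substitution of halide by an anion.

The forecaster reasoned that O4 was a very poor nucleophile, because N7 bore a positive charge. The forecaster expected the carboxylate to help only through its field, from a few bonds off. It reasoned that the transition state would be late, with the carbon-chlorine bond stretched and the chloride leaving. The forming oxygen-carbon bond should stay long, since a weak oxygen nucleophile would hold the methyl group only weakly. The forecaster reasoned that the electronic cost would be the main part of the barrier, and that bringing two separate species together would add to it.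

Now the geometry. Chloromethane on the reactant side has C3-Cl1 at 1.79 Å at the start of the path. The saddle point shows 1.80 Å for O4-C3 and 2.51 Å for C3-Cl1 at the saddle point. The forecast of 1.95 Å for O4-C3 came out 0.15 Å too long. On the carbon-chlorine side, the forecast of 2.45 Å for C3-Cl1 ended up 0.06 Å too short.

How strong are these bonds in that structure? The charges and the Wiberg bond orders were taken from GFN2-xTB. The two reacting bonds show an O4-C3 bond order of 0.55 at the saddle and a C3-Cl1 bond order of 0.29. The nitro group has an N7-O4 bond order of 1.21.

Which partner gives electrons? The substrate has given up charge at the saddle point, and the chloromethane has taken up charge at the transition state.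

In the product the methyl group sits on O4, with O4-C3 at 1.46 Å at the path's product end.

How high is the climb? Both energies and geometries stem from OrbMol v2, a neural network potential. Barriers start from the separate molecules, as gas-phase free energy (low modes after Grimme, 1 atm and 298 K), unless said otherwise. This step demands a 46.0 kcal/mol barrier. The blind guess of 48.0 kcal/mol for the barrier was 2.0 kcal/mol too high. The path was traced from a single initial conformer.

And the products? The step carries a reaction energy that comes to 63.9 kcal/mol between the isolated, relaxed molecules of the two sides. The potential aims to copy ωB97M-V with def2-TZVPD.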